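Two bonds have to be made in `[CH:6]#[N+:9][O-:7].C[C:3]1=[CH:8]CCCC1=O>>C[C@:3]12C(=O)CCC[C@H:8]1[O:7][N:9]=[CH:6]2`: C6-C3 and O7-C8. Nothing is broken outright as drawn; C3-C8 drops to a single bond and C6-N9 drops to a double bond, while N9-O7 is drawn as a single bond on both sides.

Take the left side of the reaction. The nitrile oxide `[CH:6]#[N+:9][O-:7]` is a chain of three heavy atoms: C6 carries the one hydrogen and is triply bonded to N9, N9 bears a formal positive charge, and O7, at the far end, bears a formal negative charge. The partner `C[C:3]1=[CH:8]CCCC1=O` is a cyclic enone built on a six-membered carbon ring. C3 carries the methyl group and stands next to the ketone carbon, and C8 carries one hydrogen. C3 and C8 share the only carbon-carbon double bond of the ring, and three methylene groups link C8 round to the ketone carbon.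

The pairing as drawn places the carbon end of the chain on the methyl-bearing ring carbon and the oxygen end on the ring carbon that carries the hydrogen. In `C[C@@:3]12[CH:6]=[N:9][O:7][C@@H:8]1CCCC2=O` a new ring runs through C3, C6, N9, O7 and C8, and it shares C3-C8 with the six-membered carbon ring. That product bears no formal charges. C3 now has four carbon neighbours: the methyl carbon, the ketone carbon, C8 and C6. C8 has O7, C3, a methylene carbon and its hydrogen, and both atoms are stereocentres as drawn. The ketone, the methyl group and the methylene groups stand as they did in the enone.

At the transition state the reacting atoms C3, C6, N9, O7 and C8 form a ring of five atoms. How high is that transition state?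

Energies are electronic, at B3LYP-D3(BJ)/def2-SVP; the barrier is counted from the complex of the two partners; each number in a solvent rests on single points at the gas-phase geometries and is set against the gas phase; 0.5 kcal/mol or less counts as about the same.

For the step that closes C6-C3 and O7-C8 the calculation gives a barrier of 16.7 kcal/mol in the gas phase.

In the conductor-like model acetonitrile lowers the barrier by 0.5 kcal/mol and toluene lowers it by 0.2 kcal/mol: both count as about the same as in the gas phase.

In SMD acetonitrile lowers the barrier by 0.8 kcal/mol and toluene lowers it by 0.2 kcal/mol: the second counts as about the same as in the gas phase.

Which of the two continuum models is used, the conductor-like one or SMD, moves the barrier by no more than 0.5 kcal/mol for either solvent.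

Charges are IAO charges.

The labelled atoms are, as drawn, C6, N9 and O7 of the nitrile oxide chain and C3 and C8 of the ring double bond; at them C6-C3 and O7-C8 form, C3-C8 drops to a single bond and C6-N9 drops to a double bond.

The labelled atoms bear 0.24 e less charge, whatever its sign, at the transition state than at the reactant end of the path.

Of every 100 steps computed alike whose labelled atoms bear over 0.10 e less charge, signs aside, at the transition state, acetonitrile in the conductor-like model lowers the barrier in 31, leaves it about the same in 36 and raises it in 33: this step is one of the 36 with about the same barrier; in SMD acetonitrile lowers this step's barrier.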